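How high is the barrier of the step `[N-:7]=[N+:2]=[O:1].Fc1cc(F)cc(C[C:3]#[CH:5])c1>>Fc1cc(F)cc(C[c:3]2[n:7][n:2][o:1][cH:5]2)c1`, and what margin belongs on a further step of its class?

The ring of atoms in which the bonds change has five members at the saddle point: O1, N2, N7, C3 and C5. The step drawn here, read from left to right, is a 1,3-dipolar cycloaddition of nitrous oxide to an alkyne. Nitrous oxide, `[N-:7]=[N+:2]=[O:1]`, is a chain of three atoms: O1 is double-bonded to the central N2, which carries a formal positive charge, and N2 is double-bonded to the terminal N7, which carries a formal negative charge. The alkyne `[CH:5]#[C:3]Cc1cc(F)cc(F)c1` has its triple bond between C3 and C5. C5 is the terminal carbon and bears one hydrogen. C3 bears a methylene group, which links it to a benzene ring with two fluorine atoms, each meta to the methylene group. Two bonds form: O1-C5 joins the oxygen of nitrous oxide to the terminal alkyne carbon, and N7-C3 joins the terminal nitrogen to the alkyne carbon with the methylene group. O1-N2 drops to a single bond and C5-C3 drops to a double bond. New in the product is a five-membered ring closed by O1-C5 and N7-C3, in which C5 now bears O1 and its hydrogen, and C3 bears N7 and the methylene group.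

Measured from the separated molecules, the two barriers share one level, B3LYP-D3(BJ)/def2-SVP, which also gave geometries and harmonic frequencies; each gas counts as ideal, 1 atm, 298.15 K; in this class two molecules meet at the saddle point. From electronic to Gibbs free energy a barrier adds three changes: zero-point energy, thermal enthalpy, and entropy times minus the temperature. In free energy the barrier of this step reads 34.4 kcal/mol, in electronic energy 23.8 kcal/mol: they differ by the correction, +10.6 kcal/mol. Taken alone the entropy term amounts to +10.5 kcal/mol; joining two freely moving molecules into one unit at the saddle point trades translation and rotation for vibration. The median of the corrections over 119 counted steps of this class is +11.0 kcal/mol; between +10.5 kcal/mol and +12.3 kcal/mol lie four of five; the step told here lies inside that range. Adding 11.0 kcal/mol to the electronic barrier of each of these steps gave the one in free energy to within 1.3 kcal/mol in at least four cases in five: the margin to keep. For this step the sum is 34.8 kcal/mol, the computed barrier 34.4 kcal/mol: a gap of 0.4 kcal/mol, inside the margin.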